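Two bonds have to form in `c1ccc([C:3]#[N+:6][S-:8])cc1.CC(C)[C:1]#[C:4]C>>CC(C)[c:1]1[s:8][n:6][c:3](-c2ccccc2)[c:4]1C`: C3-C4 and S8-C1. Nothing breaks outright. C3-N6 and C4-C1 are drawn as triple bonds on the left and as ring bonds on the right. The phenyl group stays on C3, the methyl group on C4 and the isopropyl group on C1. The product carries a five-membered ring that holds sulfur and nitrogen side by side.

As drawn, from left to right, this step is a 1,3-dipolar cycloaddition of a nitrile sulfide to an alkyne.

A sceptic wants to know what a quoted height means before accepting one. How high is the saddle point? Which kind of energy is being quoted? From which starting point is it counted?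

Unless something else is named, an energy here is an electronic energy at ωB97M-V/def2-TZVP on geometries from B3LYP-D3(BJ)/def2-SVP in the gas phase and a barrier is counted from the separated molecules. On that footing, the calculation finds a barrier of 14.1 kcal/mol at ωB97M-V/def2-TZVP//B3LYP-D3(BJ)/def2-SVP in the gas phase, in electronic energy, above the separated molecules.

What does zero-point energy do to that figure? The step then carries a barrier of 14.8 kcal/mol at ωB97M-V/def2-TZVP//B3LYP-D3(BJ)/def2-SVP in the gas phase, in electronic energy with zero-point energy, above the separated molecules. Enthalpy is the next thing to check, and here the step has a barrier of 14.5 kcal/mol at ωB97M-V/def2-TZVP//B3LYP-D3(BJ)/def2-SVP in the gas phase, in enthalpy, above the separated molecules. And free energy? The computed value is a barrier of 27.6 kcal/mol at ωB97M-V/def2-TZVP//B3LYP-D3(BJ)/def2-SVP in the gas phase, in free energy (harmonic, 1 atm), above the separated molecules.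

Free energy still depends on how the soft vibrations are handled. The treatment of low modes after Grimme places each vibration's entropy between that of a harmonic oscillator and that of a free rotor, closer to the rotor the softer the vibration, while zero-point energy and enthalpy stay harmonic. With that treatment, the step has a barrier of 28.4 kcal/mol at ωB97M-V/def2-TZVP//B3LYP-D3(BJ)/def2-SVP in the gas phase, in free energy (low modes after Grimme, 1 atm), above the separated molecules.

What of the standard state? The harmonic treatment now gives a barrier of 25.7 kcal/mol at ωB97M-V/def2-TZVP//B3LYP-D3(BJ)/def2-SVP in the gas phase, in free energy (harmonic, 1 M), above the separated molecules. The treatment after Grimme, on the same standard state, gives a barrier of 26.5 kcal/mol at ωB97M-V/def2-TZVP//B3LYP-D3(BJ)/def2-SVP in the gas phase, in free energy (low modes after Grimme, 1 M), above the separated molecules.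

One question remains open: the starting point. With the start moved, the saddle point carries a barrier of 21.1 kcal/mol at ωB97M-V/def2-TZVP//B3LYP-D3(BJ)/def2-SVP in the gas phase, in electronic energy, above the complex of the two partners. Free energy on that same zero gives a barrier of 23.4 kcal/mol at ωB97M-V/def2-TZVP//B3LYP-D3(BJ)/def2-SVP in the gas phase, in free energy (harmonic, 1 atm), above the complex of the two partners.

How far apart do the two zeros lie? Counted from the complex of the two partners the barrier in electronic energy at B3LYP-D3(BJ)/def2-SVP in the gas phase is 8.6 kcal/mol higher than counted from the separated molecules. One caution: in a basis of this size each partner borrows the other's basis functions once the two are close, which lowers the complex and the transition state by a few kcal/mol against the separated molecules (basis-set superposition).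

Where does the step lead? The path ends with a -65.5 kcal/mol reaction energy at B3LYP-D3(BJ)/def2-SVP in the gas phase, in electronic energy, between the minima at the two ends of the path. The step has a -74.3 kcal/mol reaction energy at ωB97M-V/def2-TZVP//B3LYP-D3(BJ)/def2-SVP in the gas phase, in electronic energy, between the minima at the two ends of the path.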